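`FC(F)(F)[C:1]1=[N:2][C@H:8](C2CC2)[CH2:4]1>>FC(F)(F)[C:1](/[N:2]=[CH:8]/C1CC1)=[CH2:4]`

`CCC(=O)[C@H:8]1[CH2:4][C:1](C(F)(F)F)=[N:2]1>>CCC(=O)/[CH:8]=[N:2]/[C:1](C(F)(F)F)=[CH2:4]`

The two reactions drawn here belong to one class: read from left to right, each is a four-electron ring opening of a 1-azetine.

Both reactions share one core: a four-membered ring of three carbons and one nitrogen, with a carbon-nitrogen double bond inside it and a trifluoromethyl group on the doubly bonded carbon. In the cyclopropyl member and the propanoyl member alike, that carbon is C1. It is double-bonded to N2 and single-bonded to the ring methylene C4, and C8 closes the ring between N2 and C4. C8 also bears one hydrogen and the group that varies. The ring opens at C4-C8, which breaks. C1-N2 drops to a single bond, C4-C1 rises to a double bond, and N2-C8 rises to a double bond. The one group that is changed stands directly on C8, an atom of the breaking bond. In the cyclopropyl member it is a cyclopropyl ring, attached through a ring carbon. In the propanoyl member it is a propanoyl group, attached through its carbonyl carbon, with the ethyl group on the other side of that carbonyl. Each product is an open chain of C4, C1, N2 and C8, with a terminal methylene at C4, the trifluoromethyl group on C1, and a hydrogen and the varied group on C8.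

Which barrier is the lower is said only for gaps over 1.0 kcal/mol; for either member a barrier is the height above the reactant at its lowest located minimum; the level and the medium stay the same throughout: B3LYP-D3(BJ)/def2-SVP, in the gas phase; the geometries come from B3LYP-D3(BJ)/def2-SVP for both kinds of energy, the harmonic frequencies from the same level; 298.15 K and 1 atm, ideal gas, are the conditions of the free energies.

In electronic energy the calculation gives 29.2 kcal/mol for the cyclopropyl member and 31.7 kcal/mol for the propanoyl member; the gap is 2.5 kcal/mol, and the lower barrier is the cyclopropyl member's.

For the cyclopropyl member the barrier in free energy is 27.1 kcal/mol, for the propanoyl member it is 29.8 kcal/mol; the gap is 2.7 kcal/mol, and the lower barrier is the cyclopropyl member's.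

The barriers move by -2.1 kcal/mol for the cyclopropyl member and by -1.9 kcal/mol for the propanoyl member between electronic energy and free energy: the gap (the propanoyl member's barrier less the cyclopropyl member's) goes from +2.5 kcal/mol to +2.7 kcal/mol and so moves by 0.2 kcal/mol.

Over 399 counted pairs, made of 336 reactions of this class, the same change of the kind of energy moves a barrier by 1.6 kcal/mol in the median and a pair's gap by 0.3 kcal/mol, sizes without sign; eight of ten gaps move by 0.7 kcal/mol or less; 266 of the pairs have a gap that is called in electronic energy: in free energy the order is kept in 251 of these, turned round in none and too close to call in 15; this pair is among those counted.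

Where a further pair of the class comes in, the gap in free energy is estimated as the gap in electronic energy, plus or minus 0.7 kcal/mol in eight cases of ten; a single barrier is another matter: its median move, 1.6 kcal/mol, is at least twice the gap's, 0.3 kcal/mol; these numbers are on the change of the kind of energy alone, not on how true the harmonic treatment is.

For this pair the gap's move is 0.2 kcal/mol: within the 0.7 kcal/mol that covers eight cases of ten; the cyclopropyl member has the lower barrier in electronic energy and in free energy alike: the order holds.

How often such an estimate holds was counted on some computed cases of the class; for further cases it may hold less often.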